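`C1CC1[C:4]([CH:2]=[CH2:8])=[O:6].C1C[CH:3]=[CH:9]1`

Six atoms make up the ring in which the bonds change at the saddle point: C8, C2, C4, O6, C3 and C9, read round the ring, with C9 closing back onto C8. As drawn: `C1CC1[C:4]([CH:2]=[CH2:8])=[O:6].C1C[CH:3]=[CH:9]1>>C1CC1[C:4]1=[CH:2][CH2:8][C@H:9]2CC[C@H:3]2[O:6]1`. The step drawn here, read from left to right, is a hetero-Diels-Alder reaction of a heterodiene with an alkene.

Notes on the partners. The heterodiene is `[CH2:8]=[CH:2][C:4](=[O:6])C1CC1`, a vinyl ketone with a cyclopropyl group on the carbonyl carbon. Its four reacting atoms lie in a chain: O6 is double-bonded to C4, C4 is single-bonded to C2, and C2 is double-bonded to C8. C8 is the terminal methylene end, with two hydrogens and no substituent. C2 carries one hydrogen. C4 carries no hydrogen: besides O6 and C2, it is bonded to a carbon of the cyclopropyl ring, and that ring carbon is not one of the reacting atoms.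

The alkene is `[CH:3]1=[CH:9]CC1`, cyclobutene. C3 and C9 are its two double-bonded carbons, with one hydrogen on each. Each of them is bonded to a ring methylene, and those two methylenes are bonded to each other, which completes the four-membered ring. Neither alkene carbon has a substituent outside that ring.

Now the bond changes. Two bonds form: C8-C9 joins the methylene end of the heterodiene to one alkene carbon, and O6-C3 joins the carbonyl oxygen to the other. As drawn, nothing breaks outright. C9-C3 drops to a single bond. C8-C2 drops to a single bond. C4-O6 drops to a single bond. C2-C4 rises to a double bond.

Reading the product, `[CH:2]1=[C:4](C2CC2)[O:6][C@@H:3]2CC[C@@H:9]2[CH2:8]1`: a new six-membered ring holds O6, C4, C2, C8, C9 and C3. The cyclobutane ring remains, fused to the new ring along C9-C3. The cyclopropyl group is still on C4, which is now a carbon of the ring double bond and also bonded to O6. C8 is a ring methylene between C2 and C9. C3 and C9 are drawn with defined stereochemistry, and each keeps one hydrogen. The transition state is endo.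

How far a bond has come means the share that it has made of its change in Wiberg bond order between the path's two ends; energies are electronic, at B3LYP-D3(BJ)/def2-SVP, in the gas phase, counted from the complex of the two partners. This step's barrier is 18.5 kcal/mol and its reaction energy -29.8 kcal/mol. The saddle point has C8-C9 at 1.99 Å (bond order 0.48) and O6-C3 at 2.27 Å (bond order 0.24). There the two forming bonds have come 37% of their way on the mean; in its class, 165 steps computed alike, the median is 35% and eight of ten lie between 28% and 42%: this step lies inside that span. Halved at the median of their reaction energies, -29.0 kcal/mol, these steps show a median of 30% at the saddle points of the more downhill half and of 39% in the other half: in this class the bonds have come less far at the saddle points of the more downhill steps; this step is of the more downhill half. Its class beside two others computed alike, in the order of their median reaction energies; each gives that median and the median of how far the bonds have come at the saddle points: a 1,3-dipolar cycloaddition of a sulfine (a thiocarbonyl oxide) to an alkyne, 405 steps: -57.5 kcal/mol, 30%; this step's class, 165 steps: -29.0 kcal/mol, 35%; a loss of carbon dioxide from a 1,3,4-oxathiazol-2-one to a nitrile sulfide, 44 steps: +8.6 kcal/mol, 62%. Of every 100 steps of this step's class 63 have the bond in C8-C9's place further along at the saddle point, 0 the one in O6-C3's place, and in 37 the two are level or no call can be made; in this step C8-C9 is the further along. At the more reliable ωB97M-V/def2-TZVP the median reaction energy for the 1,3-dipolar cycloaddition of a sulfine to an alkyne would be about -50 kcal/mol in place of -57.5 kcal/mol. At ωB97M-V/def2-TZVP the median reaction energy for the loss of carbon dioxide from a 1,3,4-oxathiazol-2-one to a nitrile sulfide would be about +18 kcal/mol in place of +8.6 kcal/mol.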